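The bonds to be made and broken can be read from the reaction as drawn, `[CH2:2]=[O+:5][O-:1].COC(=O)[C:4]1=[CH:6]CCC1=O>>COC(=O)[C@:4]12C(=O)CC[C@H:6]1[CH2:2][O:5][O:1]2`. As drawn, from left to right, this step is a 1,3-dipolar cycloaddition of a carbonyl oxide to an alkene. Two bonds form, C2-C6 and O1-C4, and none breaks. C2-O5 drops to a single bond, and C6-C4 drops to a single bond. On the left stand two molecules. One is the carbonyl oxide, a chain of three atoms: the methylene carbon C2, the central oxygen O5 with a formal positive charge, and the terminal oxygen O1 with a formal negative charge. The other is a cyclic ketone whose five-membered ring holds one carbon-carbon double bond. In this alkene, C4 bears the methyl ester group and is bonded to the ketone carbonyl carbon, and C6 bears one hydrogen and a ring methylene group. On the right stands one molecule without formal charges, with two five-membered rings that share one bond. The new ring contains a peroxide unit. C4 now carries O1, and C6 now carries the methylene carbon C2, which is bonded to O5. Both C4 and C6 are drawn with a defined configuration.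

All energies are electronic energies in the gas phase; by reaction energy is meant the difference between the separate, relaxed molecules of the two sides; the two levels differ in how the energy is computed, not in the structures: the geometries are those of B3LYP-D3(BJ)/def2-SVP. This step's reaction energy is -52.8 kcal/mol at B3LYP/def2-SVP and -59.0 kcal/mol at B3LYP-D3(BJ)/def2-SVP, a shift of -6.2 kcal/mol. For this class (241 counted steps), the shift has a median of -5.2 kcal/mol, eight of ten from -6.5 kcal/mol to -4.5 kcal/mol; this step, not one of those counted, lies inside that span. As to a further step of the class, take 5.2 kcal/mol off the value at B3LYP/def2-SVP, and the result estimates that step's reaction energy at B3LYP-D3(BJ)/def2-SVP, usually to within 1.3 kcal/mol, that span's farthest reach from its median; that margin is on the change of level alone. Applied to this step, the rule turns -52.8 kcal/mol into -58.0 kcal/mol (less 5.2 kcal/mol); at B3LYP-D3(BJ)/def2-SVP the calculation gives -59.0 kcal/mol; the two values lie 1.0 kcal/mol apart, inside the margin.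

How often such an estimate holds was counted on some computed cases of the class; for further cases it may hold less often.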